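Student: If someone had only the drawn structures of this step, how close would they come to its barrier and to the look of its transition state?

Let me begin with what the forecaster could see, and what not. It had the reactant `C=[C:8](C)/[N:9]=[N:1]\[CH:5]=O` and the two products, `C=[C:8](C)[CH:5]=O` and `[N:1]#[N:9]`. It was also told which bonds change, and that is something you can read off the drawings yourself. C8-N9 breaks. C5-N1 breaks. C8-C5 forms, joining the alkenyl carbon to the formyl carbon. The two nitrogen atoms, drawn with a double bond between them in the reactant, are drawn with a triple bond in the product. The four reacting atoms C8, N9, N1 and C5 make up a ring of four atoms at the transition state. What the forecaster lacked was every number: energies, lengths and bond orders alike.

Here is how it argued. The forecaster reasoned that the four reacting atoms were arranged cis in the reactant, so that no costly rearrangement should be needed in advance. It expected a very strong driving force, since the products would be dinitrogen and a conjugated aldehyde. Against that, the forecaster judged a four-centre reorganisation to be electronically awkward. It thought that both carbon-nitrogen bonds were strong, and that the one at the formyl carbon was stabilised by conjugation with the carbonyl oxygen. The forecaster argued that the carbonyl could take up electron density at the detaching formyl carbon, and that the alkenyl group could spread the developing character at C8 into the terminal methylene. From this balance it expected a barrier that could be overcome but would demand real effort.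

On the look of the transition state the forecaster reasoned in two directions. The strong driving force should keep the transition state from being late. The forecaster thought that both breaking bonds would have to weaken considerably ahead of any real strength in the new carbon-carbon bond, so that it should not be early either. It therefore guessed a central transition state. It expected C5-N1 to be stretched well beyond its reactant length, and it expected C8-C5 to be a long contact.

The RGD1 data set reports no path followed from this saddle point at a DFT level; it assigned the saddle point to this reaction with a trained classifier. The saddle point and the energies are the set's: electronic energies at B3LYP-D3/TZVP in the gas phase, each side as the set optimised it, each molecule on its own. Ours, at B3LYP-D3(BJ)/def2-SVP on the set's geometries, are the bond orders (Wiberg, IAO basis) and the IAO charges.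

Take the geometry of the four-membered ring one bond at a time. For the new carbon-carbon bond the optimised saddle point has C8-C5 measuring 2.15 Å at the transition state. The forecast of 2.20 Å for C8-C5 came out 0.05 Å too long, which counts as a hit. At the formyl side of the ring the same structure shows C5-N1 measuring 1.71 Å. On that distance, the forecast of 1.85 Å for C5-N1 came out 0.14 Å too long, which counts as a hit. The other breaking bond can be set beside it: C8-N9 at the transition state, 2.03 Å, is longer than C5-N1, 1.71 Å.

Now the bond orders, which say how much of each change is done at the saddle point. C8-C5 has made 32% of its change in bond order at the transition state, and C8-N9 has made 61% of its change in bond order. For the remaining breaking bond, C5-N1 has made 48% of its change in bond order. On average the three forming and breaking bonds stand at 47% of their change in bond order. As to where that places the saddle point between the two sides: the blind forecast that the transition state would be central holds: the transition state is central.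

The energies come next. Between reactant and products the calculation finds a reaction energy that comes to -60.9 kcal/mol. The way back has a 109.2 kcal/mol reverse barrier above the separate products. In the forward direction the step faces a 48.2 kcal/mol barrier above the reactant. Here the blind forecast of 34.0 kcal/mol for the barrier came out 14.2 kcal/mol too low.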